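The forecaster could see the two drawn structures, the bonds that change, the level and the medium; it could see no energy, no length and no bond order. The reactant is `C=NOC(=C)N` and the product is `C=C(N)[N+](=C)[O-]`, and the labelled reaction reads `C=[C:4](N)[O:2][N:9]=[CH2:5]>>C=[C:4](N)[N+:9]([O-:2])=[CH2:5]`. C4 bears an amino group and a terminal methylene group. In the reactant C4 is bonded to O2, and O2 is bonded to N9, which carries a double bond to the methylene carbon C5. In the product C4 is bonded to N9, which now has a formal positive charge, and O2 has a formal negative charge. C4-N9 forms and C4-O2 breaks, while the link between O2 and N9 is drawn on both sides.

The forecaster reasoned that C4 would have to bridge O2 and N9 at the saddle point, since both atoms belong to one nitrogen-oxygen bond that should stay intact. It thought that the amino lone pair could help C4 to take on positive character as the bond to oxygen loosens, and that the lone pair on N9 could receive the carbon. The forecaster judged that this polar help should take something off the barrier. It expected a tight bridged arrangement with two partial bonds to remain costly all the same. The forecaster argued that the bridging geometry should make both partial bonds long and close to each other in length. From these similar distances the forecaster concluded that the saddle point should lie near the midpoint of the path.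

The geometry comes up at the saddle point. The optimised structure has C4-N9 measuring 1.74 Å at the transition state, to be set beside C4-N9 measuring 1.48 Å at the product end of the path. The blind forecast of 1.95 Å for C4-N9 at the transition state is 0.21 Å longer than the calculated value. The bond to oxygen starts as C4-O2 measuring 1.38 Å at the reactant end of the path, and the calculation finds C4-O2 measuring 1.79 Å at the transition state. For this distance, the forecast of 1.90 Å for C4-O2 is 0.11 Å longer than the calculated value and counts as a hit.

The height of the saddle point is the next question, and it needs a convention: the level is M06-2X/def2-TZVP//B3LYP-D3(BJ)/def2-SVP in the gas phase and the energies are given in electronic energy, unless something else is named; a barrier is counted from the minimum at the reactant end of the path. The migration of C4 has a barrier in electronic energy above the minimum at the reactant end of the path at M06-2X/def2-TZVP//B3LYP-D3(BJ)/def2-SVP in the gas phase that comes to 64.0 kcal/mol. On the energy, the blind forecast of 38.0 kcal/mol for the barrier in electronic energy above the minimum at the reactant end of the path at M06-2X/def2-TZVP//B3LYP-D3(BJ)/def2-SVP in the gas phase lies 26.0 kcal/mol under the calculated value. The product side is described by a reaction energy of 7.5 kcal/mol in electronic energy between the minima at the two ends of the path at M06-2X/def2-TZVP//B3LYP-D3(BJ)/def2-SVP in the gas phase.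

What remains is where on the path the saddle point lies. In what comes now, charges are IAO charges and bond orders are Wiberg bond orders in the IAO basis, at B3LYP-D3(BJ)/def2-SVP. In the computed path the path has a single stage. The saddle point shows C4-N9 with a bond order of 0.47 at the transition state and C4-O2 with a bond order of 0.40. Counted as progress, C4-N9 stands at 51% of its change in bond order, and C4-O2 stands at 64% of its change in bond order. Over both bonds, on average the two forming and breaking bonds stand at 57% of their change in bond order. As to the position, the blind forecast that the transition state would be central holds: the transition state is central.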